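The bonds to be made and broken in `C[S@:8](=[N:2]C(=O)c1ccco1)[CH:7]1CCC[CH2:9]1>>C[S:8][NH:2]C(=O)c1ccco1.C1C[CH:7]=[CH:9]C1` are H9-N2, which forms, and H9-C9 and C7-S8, which break. As drawn, from left to right, this step is a syn elimination of a sulfilimine over five centres, the nitrogen taking the beta hydrogen, giving an alkene and a sulfenamide. On the left, S8 carries a methyl group, the nitrogen N2 with its furan-ring carbonyl group, and C7 of the cyclopentane ring. C9 is a ring neighbour of C7 and bears H9. On the right, the former H9 stands on N2, S8 keeps the methyl group and N2, N2-S8 drops to a single bond, and the ring has become a cyclopentene in which C9-C7 rises to a double bond.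

The saddle point of this step and the minima on both sides were optimised at B3LYP-D3(BJ)/def2-SVP for the gas phase. Each other level discussed here is a single point on those structures. Two questions are open. How high is the barrier to this shift of H9 and loss of the C7-S8 bond, and where do the two sides lie relative to each other? How far does each number differ from one level to the next?

Unless something else is named, barriers are counted from the reactant at its lowest located minimum and given in electronic energy, in the gas phase, at B3LYP-D3(BJ)/def2-SVP. For the saddle point, the calculation arrives at a 20.8 kcal/mol barrier above the reactant at its lowest located minimum, in electronic energy at B3LYP-D3(BJ)/def2-SVP in the gas phase. The overall change of the step carries a reaction energy that comes to -3.7 kcal/mol between the separate, relaxed molecules of the two sides, in electronic energy at B3LYP-D3(BJ)/def2-SVP in the gas phase.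

The basis set changes next, and nothing else in the level changes with it. This single point places the saddle point at a 23.7 kcal/mol barrier above the reactant at its lowest located minimum, in electronic energy at B3LYP-D3(BJ)/6-31G(d)//B3LYP-D3(BJ)/def2-SVP in the gas phase. For the overall change it yields a reaction energy that comes to -0.9 kcal/mol between the separate, relaxed molecules of the two sides, in electronic energy at B3LYP-D3(BJ)/6-31G(d)//B3LYP-D3(BJ)/def2-SVP in the gas phase. What is the shift against the level of the optimisation? In electronic energy in the gas phase, the change from B3LYP-D3(BJ)/def2-SVP to B3LYP-D3(BJ)/6-31G(d)//B3LYP-D3(BJ)/def2-SVP raises the barrier, counted from the reactant at its lowest located minimum, by 2.9 kcal/mol.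

One single point remains. Here the saddle point stands at a 24.0 kcal/mol barrier above the reactant at its lowest located minimum, in electronic energy at B3LYP/6-31G(d)//B3LYP-D3(BJ)/def2-SVP in the gas phase. The overall change comes out as a reaction energy that comes to -10.2 kcal/mol between the separate, relaxed molecules of the two sides, in electronic energy at B3LYP/6-31G(d)//B3LYP-D3(BJ)/def2-SVP in the gas phase. And the shift for this last level? In electronic energy in the gas phase, the change from B3LYP-D3(BJ)/def2-SVP to B3LYP/6-31G(d)//B3LYP-D3(BJ)/def2-SVP raises the barrier, counted from the reactant at its lowest located minimum, by 3.2 kcal/mol. Outside that comparison, ωB97M-V/def2-TZVP, which benchmarks usually find more accurate, gives this step a barrier of 32.4 kcal/mol and a reaction energy of -0.1 kcal/mol on the same geometries.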